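Let us start with what stands on the board. The reactant is `C[CH2:6]/[CH:4]=[CH:1]\[N:9]=[CH2:7]`, a short chain. C6 carries a methyl group, the hydrogen H6 and a second hydrogen, and it is joined to C4. C4 and C1 share the drawn double bond. C1 is joined to the nitrogen N9, and N9 is doubly bonded to the terminal methylene carbon C7. The product is `C[CH-:6]/[CH:4]=[CH:1]\[NH+:9]=[CH2:7]`, drawn with a formal negative charge on C6 and a formal positive charge on N9.

Two bonds change as drawn. C6-H6 breaks. N9-H6 forms. If we count the reacting atoms round, C6, C4, C1, N9 and H6, we get a ring of five atoms at the transition state.

What would one expect from the drawing alone? The forecaster reasoned that the hydrogen leaves a weakly acidic allylic carbon for a weakly basic imine nitrogen with no charge to help at the start, so that the barrier should be high. It reasoned that the product is a genuine conjugated minimum, so the guess should sit somewhat under its round figure. The forecaster thought that the charge-separated product would lie well above the reactant, so the transition state should be late. The forecaster expected C6-H6 to stretch first as the negative charge builds, and it expected N9-H6 to lag. The whole motion was expected to run in one stage, with one transition state and no plateau.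

Now we walk the path, and we need our conventions on the board: energies are given in electronic energy at B3LYP-D3(BJ)/def2-SVP in the gas phase, unless something else is named, and a barrier is counted from the minimum at the reactant end of the path. Also, bond orders are Wiberg bond orders in the IAO basis and charges are IAO charges.

We look at H6 and its two partners near the start of the stretch. The calculation finds that at 1% of the stretch of the path in which the bonds change the electronic energy at B3LYP-D3(BJ)/def2-SVP in the gas phase is 14.8 kcal/mol above the minimum at the reactant end of the path, with N9-H6 at 1.95 Å (bond order 0.04), C6-H6 at 1.10 Å (0.88).

How high is the top? The calculation gives a 42.7 kcal/mol barrier in electronic energy above the minimum at the reactant end of the path at B3LYP-D3(BJ)/def2-SVP in the gas phase. Right beside it we write the second level's value, a 49.3 kcal/mol barrier in electronic energy above the minimum at the reactant end of the path at ωB97M-V/def2-TZVP//B3LYP-D3(BJ)/def2-SVP in the gas phase. On the height, the blind forecast of 38.0 kcal/mol for the barrier in electronic energy above the minimum at the reactant end of the path at B3LYP-D3(BJ)/def2-SVP in the gas phase came out 4.7 kcal/mol too low.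

Where does the top lie along the stretch? By the calculation, the transition state lies at 50% of the stretch of the path in which the bonds change. On its character, the blind forecast that the transition state would be late holds: judged by how far the bond changes have come, the transition state is late.

Next, which of the two bonds to H6 moves when? The calculation says that C6-H6 is half changed at 43% of the stretch of the path in which the bonds change, and that N9-H6 is half changed at 45% of that stretch. On the sequence, the blind forecast that C6-H6 would change before N9-H6 along the path does not hold: along the path C6-H6 and N9-H6 change together.

Past the top we look again at where H6 stands between carbon and nitrogen. There the calculation finds that at 75% of the stretch of the path in which the bonds change the electronic energy at B3LYP-D3(BJ)/def2-SVP in the gas phase is 36.9 kcal/mol above the minimum at the reactant end of the path, with N9-H6 at 1.07 Å (bond order 0.76), C6-H6 at 1.91 Å (0.10).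

One question remains, the form of the path as a whole. On that, the blind forecast that the path would run in one stage holds: the path has a single stage.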